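Here are the two molecules and the product as drawn: `O=C1CC[N+:7](=[CH2:1])[N-:3]1.C[C:5]#[C:8]c1ccc(Cl)cc1>>C[C:5]1=[C:8](c2ccc(Cl)cc2)[N:3]2C(=O)CC[N:7]2[CH2:1]1`. In the left-hand molecule, N3 bears the negative charge and sits right next to the ring carbonyl. N7 bears the positive charge and is double-bonded to the methylene end, C1. In the alkyne, C5 bears a methyl group and C8 bears the chlorophenyl ring. C1-C5 forms and N3-C8 forms, and C1-N7 drops to a single bond. C5-C8, drawn triple on the left, is drawn double on the right. The product has two five-membered rings that share a nitrogen-nitrogen bond.

The step drawn here, read from left to right, is a 1,3-dipolar cycloaddition of an azomethine imine to an alkyne.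

How high is the climb from the two separated molecules? How far does that height move when the kind of energy changes, and how far when the method changes? And where does the step end up?

A convention comes before any figure: what follows is electronic energy at ωB97M-V/def2-TZVP on geometries from B3LYP-D3(BJ)/def2-SVP in the gas phase, with each barrier counted from the separated molecules, wherever nothing else is named. The saddle point comes with a barrier of 11.5 kcal/mol in electronic energy above the separated molecules at ωB97M-V/def2-TZVP//B3LYP-D3(BJ)/def2-SVP in the gas phase.

Zero-point energy comes in next and gives a barrier of 12.5 kcal/mol in electronic energy with zero-point energy above the separated molecules at ωB97M-V/def2-TZVP//B3LYP-D3(BJ)/def2-SVP in the gas phase. Enthalpy gives a barrier of 12.1 kcal/mol in enthalpy above the separated molecules at ωB97M-V/def2-TZVP//B3LYP-D3(BJ)/def2-SVP in the gas phase. Free energy is the next stop, with a barrier of 26.7 kcal/mol in free energy (harmonic, 1 atm) above the separated molecules at ωB97M-V/def2-TZVP//B3LYP-D3(BJ)/def2-SVP in the gas phase. The same step can be followed on the geometry's own method. There, at B3LYP-D3(BJ)/def2-SVP in the gas phase, free energy (harmonic, 1 atm) in place of electronic energy raises the barrier, counted from the separated molecules, by 15.2 kcal/mol. Treating the low modes after Grimme gives a barrier of 26.8 kcal/mol in free energy (low modes after Grimme, 1 atm) above the separated molecules at ωB97M-V/def2-TZVP//B3LYP-D3(BJ)/def2-SVP in the gas phase.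

The standard state says at which reference pressure or concentration each species is counted, and for dissolved molecules that reference is a fixed concentration. On that footing the calculation arrives at a barrier of 24.8 kcal/mol in free energy (harmonic, 1 M) above the separated molecules at ωB97M-V/def2-TZVP//B3LYP-D3(BJ)/def2-SVP in the gas phase. Grimme's low modes on the same footing give a barrier of 24.9 kcal/mol in free energy (low modes after Grimme, 1 M) above the separated molecules at ωB97M-V/def2-TZVP//B3LYP-D3(BJ)/def2-SVP in the gas phase.

What about the method, with the atoms left where they are? Level after level on the same structures (the saddle point and the minima on both sides, from B3LYP-D3(BJ)/def2-SVP), the barrier in electronic energy above the separated molecules in the gas phase reads 5.9 kcal/mol at B3LYP-D3(BJ)/def2-SVP, 5.1 kcal/mol at PBE0-D3(BJ)/def2-SVP, 8.9 kcal/mol at PBE0-D3(BJ)/def2-TZVP, 9.0 kcal/mol at ωB97X-D/def2-SVP and 11.5 kcal/mol at ωB97M-V/def2-TZVP. Each of the other three can be held against the geometry's own method. To begin, set against B3LYP-D3(BJ)/def2-SVP, PBE0-D3(BJ)/def2-SVP//B3LYP-D3(BJ)/def2-SVP moves the barrier, counted from the separated molecules, by 0.8 kcal/mol: the two values count as about the same; both barriers are in electronic energy in the gas phase. Then, set against B3LYP-D3(BJ)/def2-SVP, PBE0-D3(BJ)/def2-TZVP//B3LYP-D3(BJ)/def2-SVP raises the barrier, counted from the separated molecules, by 3.0 kcal/mol; both barriers are in electronic energy in the gas phase. Last, set against B3LYP-D3(BJ)/def2-SVP, ωB97X-D/def2-SVP//B3LYP-D3(BJ)/def2-SVP raises the barrier, counted from the separated molecules, by 3.1 kcal/mol; both barriers are in electronic energy in the gas phase.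

Now the far end of the path. The step carries a -46.7 kcal/mol reaction energy in electronic energy between the minima at the two ends of the path at B3LYP-D3(BJ)/def2-SVP in the gas phase. The step also carries a -47.5 kcal/mol reaction energy in electronic energy between the minima at the two ends of the path at ωB97M-V/def2-TZVP//B3LYP-D3(BJ)/def2-SVP in the gas phase.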